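Let us start with what stands on the board. The reactant is `C=COCC(=C)C`, with labels `C[C:3]([CH2:5][O:8][CH:4]=[CH2:2])=[CH2:6]`. O8 sits between two carbon fragments. On one side it is bonded to C4, which is doubly bonded to the methylene end C2. On the other side it is bonded to the methylene C5, and C5 is bonded to C3. C3 carries a methyl group and is doubly bonded to the methylene end C6. The product is `C=C(C)CCC=O`, an aldehyde that keeps one carbon-carbon double bond.

Now we mark the changes. C2-C6 forms, and O8-C5 breaks. C4-O8 rises to a double bond and C5-C3 rises to a double bond. C2-C4 drops to a single bond and C3-C6 drops to a single bond. The six reacting atoms make a ring at the transition state, and its shape is a chair.

What would one expect from the drawing alone? The forecaster reasoned that a shift of this kind through a six-membered chair should be a single event, with no intermediate on the way. It thought that the methyl group on C3 would stabilize partial positive character on the allyl fragment, and that the barrier should therefore come out slightly below that of the unsubstituted ether. The forecaster argued that the carbon-oxygen bond should be the weaker one, and that the lone pairs on oxygen would help its breaking, so it expected the breaking to run ahead of the carbon-carbon bond making. The forecaster judged that making a carbonyl group out of an enol ether should release energy, so the transition state was expected on the early side.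

Before we walk the path we fix our terms: by bond order is meant the Wiberg bond order in the IAO basis, by charge the IAO charge. For the energies, unless something else is named, an energy here is an electronic energy at B3LYP-D3(BJ)/def2-SVP in the gas phase, and a barrier is counted from the minimum at the reactant end of the path.

We begin with the height of the climb. The calculation gives a barrier of 27.7 kcal/mol in electronic energy above the minimum at the reactant end of the path at B3LYP-D3(BJ)/def2-SVP in the gas phase. A single point on the same geometries gives a barrier of 32.8 kcal/mol in electronic energy above the minimum at the reactant end of the path at ωB97M-V/def2-TZVP//B3LYP-D3(BJ)/def2-SVP in the gas phase. On the height, the blind forecast of 26.5 kcal/mol for the barrier in electronic energy above the minimum at the reactant end of the path at B3LYP-D3(BJ)/def2-SVP in the gas phase came out 1.2 kcal/mol too low, which counts as a hit.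

Where on the path does the top sit? In the calculation, the transition state lies at 41% of the stretch of the path in which the bonds change. On its position, the blind forecast that the transition state would be early does not hold: judged by how far the bond changes have come, the transition state is central.

Next we stop just past the top and look at the two ends of the six-membered ring, the gap between C2 and C6 and the gap between O8 and C5. There, 52% into the stretch of the path in which the bonds change, the electronic energy at B3LYP-D3(BJ)/def2-SVP in the gas phase stands at 26.3 kcal/mol above the minimum at the reactant end of the path; C2-C6 is 2.23 Å long (bond order 0.45), O8-C5 is 2.03 Å long (0.31).

How do the two bonds stand against each other? The calculation finds that O8-C5 reaches half of its change at 39% of the stretch of the path in which the bonds change, and that C2-C6 reaches half of its change at 54% of that stretch. On the sequence, the blind forecast that O8-C5 would change before C2-C6 along the path has the numbers leaning its way: they put O8-C5 ahead, though not by enough on every measure for a firm call.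

Then we go to the product end of the stretch and look at the same two distances again, and at where the energy has arrived. In the calculation, 99% into the stretch of the path in which the bonds change, the electronic energy at B3LYP-D3(BJ)/def2-SVP in the gas phase stands at -3.4 kcal/mol above the minimum at the reactant end of the path; C2-C6 is 1.64 Å long (bond order 0.92), O8-C5 is 2.42 Å long (0.04).

What remains is the shape of the whole profile between the two ends. On that question, the blind forecast that the path would run in one stage holds: the path runs in one stage.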